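Both reactions join an azide to the alkene `[CH2:9]=[C:4](C)C`. The methyl member uses `C[N:3]=[N+:2]=[N-:1]` and the 4-chlorophenyl member uses `[N-:1]=[N+:2]=[N:3]c1ccc(Cl)cc1`, and the alkene partner is shared. The varied group stands directly on N3, an atom that gains a bond in the step. N3 attaches to C4, the alkene carbon that carries two methyl groups, while the terminal N1 attaches to the methylene carbon C9. N2, in the middle of the azide, carries no group and gains no new partner. N3-C4 and N1-C9 are the two bonds that form, and they close a five-membered ring, drawn as `CN1N=NCC1(C)C` for the methyl member and `CC1(C)CN=NN1c1ccc(Cl)cc1` for the 4-chlorophenyl member.

The forecaster reasoned that the alkene would give electrons from its filled orbital into the empty orbital of the azide. An aryl ring with a chlorine in the para position should pull that empty orbital down through conjugation and induction, which should strengthen the interaction. A methyl group on N3 would offer no conjugation and should make the azide a poorer electrophile. The forecaster also expected the aryl ring on N3 to bring a cost at C4, the carbon with the two methyl groups. The forecaster judged that the electronic effect would outweigh this cost and that the 4-chlorophenyl member would have the lower barrier. It also guessed a figure for the gap.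

The level is ωB97M-V/def2-TZVP//B3LYP-D3(BJ)/def2-SVP in the gas phase and the energies are given in electronic energy, unless something else is named; a barrier is counted from the separated molecules. The blind forecast that the 4-chlorophenyl member would have the lower barrier holds: the barrier in electronic energy above the separated molecules at ωB97M-V/def2-TZVP//B3LYP-D3(BJ)/def2-SVP in the gas phase for the methyl member, 21.1 kcal/mol, is higher than that for the 4-chlorophenyl member, 19.8 kcal/mol. In the calculation, the barrier in electronic energy above the separated molecules at ωB97M-V/def2-TZVP//B3LYP-D3(BJ)/def2-SVP in the gas phase of the 4-chlorophenyl member lies 1.3 kcal/mol below that of the methyl member. On the size of that gap, the blind forecast of 2.0 kcal/mol for the gap by which the 4-chlorophenyl member would lie below the other, both barriers taken in electronic energy above the separated molecules at ωB97M-V/def2-TZVP//B3LYP-D3(BJ)/def2-SVP in the gas phase, came out 0.7 kcal/mol too large, which counts as a hit.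

At the transition state of each member the reacting atoms form a ring of five atoms. The varied group stands on N3. The next bond to ask about is N3-C4. N3-C4 at the transition state of the methyl member, 2.20 Å, is shorter than that bond at the transition state of the 4-chlorophenyl member, 2.26 Å. At the other terminus stands N1, which bears no group. The question then passes to N1-C9. N1-C9 at the transition state of the methyl member, 2.12 Å, is longer than that bond at the transition state of the 4-chlorophenyl member, 2.07 Å. Each member can also be read by itself. N1-C9 at the transition state of the methyl member, 2.12 Å, is shorter than N3-C4, 2.20 Å. N3-C4 at the transition state of the 4-chlorophenyl member, 2.26 Å, is longer than N1-C9, 2.07 Å. Bond orders are Wiberg bond orders in the IAO basis, at B3LYP-D3(BJ)/def2-SVP. On progress along the two forming bonds, the two members are about the same in the share of its change in bond order that N3-C4 has made and the share of its change in bond order that N1-C9 has made, all at the transition state. The transition state is early in both members. The path ends at the two rings drawn above. The reaction energy in electronic energy between the separate, relaxed molecules of the two sides at ωB97M-V/def2-TZVP//B3LYP-D3(BJ)/def2-SVP in the gas phase for the methyl member, -31.1 kcal/mol, is lower than that for the 4-chlorophenyl member, -28.3 kcal/mol. A last look at the two barriers: the barrier in electronic energy above the separated molecules at B3LYP-D3(BJ)/def2-SVP in the gas phase for the methyl member, 14.8 kcal/mol, is higher than that for the 4-chlorophenyl member, 13.2 kcal/mol.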